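What happens to the atoms of the bicyclic reactant in `CC[C@:7]12C(OC)=[CH:3][C@H:1]([N:2]=[N:9]1)[N:10]=[N:4]2>>CC[c:7]1c(OC)[cH:3][cH:1][n:2][n:9]1.[N:10]#[N:4]`? C7 carries an ethyl group and is bonded to the ring carbon that carries the methoxy group; that carbon is doubly bonded to C3, which has one hydrogen and is bonded to C1, which has one hydrogen of its own. As drawn, from left to right, this step is a retro-Diels-Alder loss of dinitrogen from the bicyclic adduct of an azine and an alkyne. In the reactant, `CC[C@:7]12[N:4]=[N:10][C@H:1]([CH:3]=C1OC)[N:2]=[N:9]2`, C7 and C1 are the two bridgeheads, and three bridges of two atoms each link them: the carbon-carbon double bond, the N2-N9 double bond and the N4-N10 double bond. On the product side stand two separate molecules: `[N:10]#[N:4]`, which is dinitrogen made of N4 and N10, and `CC[c:7]1[n:9][n:2][cH:1][cH:3]c1OC`, a six-membered ring in which N2 and N9 are neighbours. C7-N4 and N10-C1 break, and with them the whole N4-N10 bridge leaves the ring system. N4-N10 rises to a triple bond. C7-N9, C1-N2 and C1-C3, drawn single in the reactant, gain double-bond character in the product ring, and N2-N9, drawn double in the reactant, becomes a bond of that ring.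

Both levels are run on one set of geometries, from B3LYP-D3(BJ)/def2-SVP; the comparison is of electronic energies in the gas phase; reaction energies are differences between the separate, relaxed molecules of the two sides. From B3LYP/def2-SVP to B3LYP-D3(BJ)/def2-SVP this step's reaction energy goes from -67.0 kcal/mol to -61.7 kcal/mol: the reaction energy shifts by +5.3 kcal/mol. Within the class, over 54 counted steps, the shift has a median of +5.2 kcal/mol, eight of ten from +5.0 kcal/mol to +5.4 kcal/mol; this step is among those counted and lies inside that span. For a further step of this class, the reaction energy at B3LYP-D3(BJ)/def2-SVP is estimated as the one at B3LYP/def2-SVP plus 5.2 kcal/mol, give or take 0.2 kcal/mol, as far as that span reaches from the median; what the margin covers is the shift's spread among the counted steps, not the error of either level. For this step the rule yields -67.0 kcal/mol plus 5.2 kcal/mol, that is -61.8 kcal/mol; at B3LYP-D3(BJ)/def2-SVP the calculation gives -61.7 kcal/mol; the difference, 0.1 kcal/mol, is inside the margin; the rule aside, 5.3 kcal/mol separates the value at B3LYP/def2-SVP from the value at B3LYP-D3(BJ)/def2-SVP.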